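A student asks: how close can someone come to the barrier and the transition state of this step with only the structures to go on?

Let us take it the way a person at a blackboard would. The forecaster could see the two structures, the bonds that change, the level, the medium and what was asked. It could see no number of the calculation: no energy, no length, no bond order. The reaction as drawn is `CCC(=O)/[CH:8]=[CH:7]/[O:1][CH2:3][C:9]#[CH:6]>>CCC(=O)[C@@H:8]([CH:6]=[C:9]=[CH2:3])[CH:7]=[O:1]`. The step drawn here, read from left to right, is a propargyl Claisen-type [3,3]-sigmatropic rearrangement to an allene.

Read the left side slowly. C8 and C7 are joined by a double bond, C7 carries O1, and O1 is bonded to C3. C3 is joined to C9, and C9 and C6 make up the triple bond of the alkyne, with C6 at its end. C8 also carries the ketone carbonyl with its ethyl group. Now the right side. C8-C6 is a new bond, and O1-C3 is lost. C7-O1 rises to a double bond, the aldehyde of the product. C8-C7 drops to a single bond. C3-C9 rises to a double bond, and C6, C9 and C3 make up the allene. The reacting atoms C8, C7, O1, C3, C9 and C6 form a ring of six atoms at the transition state.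

That much anyone can read. The rest is judgement, and here is how the forecaster went about it. The forecaster reasoned that the product would gain a strong carbonyl for the alkyne triple bond it gives up. It argued that this gain should keep the transition state from drifting toward the product. The forecaster reasoned that breaking at the ether oxygen should be easier than making a carbon-carbon bond to an alkyne terminus. It expected O1-C3 to be clearly stretched at the transition state, and it expected C8-C6 to be still long. The forecaster pictured both bonds at roughly the midpoint of their change, and it concluded that the transition state would be central. The forecaster thought that the acyl group on C8 would polarise the vinyl ether. It reasoned that this should help the cleavage of O1-C3 and should lower the barrier somewhat against an unsubstituted propargyl vinyl ether. With this help counted in, it guessed a figure for the barrier.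

Now set the calculation beside all this, one item at a time. Begin with the carbon-carbon bond that forms. The optimised saddle point has C8-C6 measuring 2.19 Å at the transition state. The forecast of 2.25 Å for C8-C6 came out 0.06 Å too long, which counts as a hit. The path ends with C8-C6 measuring 1.51 Å at the product end of the path.

Turn to the carbon-oxygen bond that breaks. The path starts with O1-C3 measuring 1.43 Å at the reactant end of the path, and the saddle point has O1-C3 measuring 1.82 Å at the transition state. The forecast of 1.95 Å for O1-C3 came out 0.13 Å too long, which counts as a hit.

Lengths are one measure, and bond orders are another. Bond orders carry the next question, and the bond orders are of Wiberg's kind, in the IAO basis and the charges are IAO charges. The computed transition state has C8-C6 with a bond order of 0.33 at the transition state and O1-C3 with a bond order of 0.50. At C7 the same structure shows C7-O1 with a bond order of 1.41 and C8-C7 with a bond order of 1.41. At C9 it shows C3-C9 with a bond order of 1.37 and C9-C6 with a bond order of 2.44. Now look at how far the two main bonds have come. C8-C6 stands at 33% of its change in bond order, and O1-C3 stands at 46% of its change in bond order. On average the two forming and breaking bonds stand at 39% of their change in bond order. The blind forecast that the transition state would be central does not hold: the transition state is early. Along the path the bonds change in one stage.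

That leaves the energy. Energies are given in electronic energy at B3LYP-D3(BJ)/def2-SVP in the gas phase, unless something else is named, and a barrier is counted from the minimum at the reactant end of the path. For the step as a whole the calculation has a reaction energy in electronic energy between the minima at the two ends of the path at B3LYP-D3(BJ)/def2-SVP in the gas phase that comes to -17.4 kcal/mol. For the climb itself the computed figure is a 30.6 kcal/mol barrier in electronic energy above the minimum at the reactant end of the path at B3LYP-D3(BJ)/def2-SVP in the gas phase. The blind forecast of 28.0 kcal/mol for the barrier in electronic energy above the minimum at the reactant end of the path at B3LYP-D3(BJ)/def2-SVP in the gas phase came out 2.6 kcal/mol too low.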